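Hydroxyl groups and an amide group sit on or next to the reacting atoms of this step: `N[C:2](=O)[C:9](O)=[C:8](O)[OH:7]>>O[C:8]#[C:9]O.N[C:2](=O)[OH:7]`. Sorted by what happens to the bonds, this step stands with steps that start from one molecule, from a public data set, recomputed at one level, in which likewise a carbon-oxygen bond forms, a carbon-carbon bond breaks, a carbon-oxygen bond breaks and a carbon-carbon double bond becomes a triple bond. In the steps of one class the same bonds change and the same ones share an atom; the members have at most 10 non-hydrogen atoms. The reactant is a trihydroxy derivative of acrylamide, a chain of three carbons with eight non-hydrogen atoms in all. C8 and C9 share the double bond of the chain. C8 is the end carbon and carries two hydroxyl groups, one of them through O7. C9, the middle carbon, carries one hydroxyl group and is bonded to C2. C2 is the carbon of the amide group, with an amino group and a carbonyl oxygen as its other neighbours. Two bonds break: C9-C2, which joins the amide carbon to the chain, and C8-O7, which holds one hydroxyl group on the end carbon. One bond forms: C2-O7, between that hydroxyl oxygen and the amide carbon. In the same step C8-C9 rises to a triple bond. The reacting atoms C2, C9, C8 and O7 make up a ring of four atoms at the saddle point. One molecule gives two: ethynediol, in which C8 and C9 each bear one hydroxyl group on the triple bond, and carbamic acid, in which C2 bears an amino group, a carbonyl oxygen and the hydroxyl group of O7. In this class one molecule passes through the saddle point; its barriers here are measured from the minimum at the reactant end of the path, at B3LYP-D3(BJ)/def2-SVP, on that level's own geometries and harmonic frequencies, the gas ideal at 1 atm, 298.15 K. The Gibbs free energy of activation is the electronic barrier plus the changes in zero-point energy and thermal enthalpy, plus the entropy term, which is minus the temperature times the change in entropy. For this step the calculation gives 95.7 kcal/mol in electronic energy and 92.8 kcal/mol in free energy: its correction is -2.9 kcal/mol. A lone molecule gives up neither its translation nor much of its rotation on the way up, so the entropy term stays small: -0.2 kcal/mol. Four in five of 78 counted steps of the class show a correction from -4.5 kcal/mol to -2.0 kcal/mol, median -3.0 kcal/mol; this step's correction lies inside that range. For a further step of the class: its electronic barrier less 3.0 kcal/mol, margin 1.5 kcal/mol: enough in at least four of five counted steps. What the median correction gives here, 92.7 kcal/mol, misses the computed 92.8 kcal/mol by 0.1 kcal/mol: inside the margin.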